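`C1C[C@H:8]2[N:5]=[N:9][C@@H:7]1[CH:1]=[N:4]2>>C1C[CH:8]=[N:4][CH:1]=[CH:7]1.[N:9]#[N:5]`

`CC(C)(C)[C@H]1C[C@H:8]2[N:5]=[N:9][C@@H:7]1[CH:1]=[N:4]2>>CC(C)(C)[C@H]1C[CH:8]=[N:4][CH:1]=[CH:7]1.[N:9]#[N:5]`

The two reactions drawn here belong to one class: read from left to right, each is a retro-Diels-Alder loss of dinitrogen from the bridged adduct of an azine and an alkene or allene.

What stays the same in the hydrogen member and the tert-butyl member is the bridged core. Two bridgehead carbons, C7 and C8, are joined by three bridges of two atoms each: the azo unit N9-N5, the imine unit C1-N4, and a saturated bridge of two carbons. N9 sits on C7, N5 on C8, C1 on C7 and N4 on C8. In both members, two bonds break, C7-N9 and N5-C8, and no bond forms between atoms that were apart in the reactant. The N5 and N9 pair leaves as dinitrogen, and N9-N5 rises to a triple bond. C7-C1 rises to a double bond, C8-N4 rises to a double bond, and N4-C1 drops to a single bond. The remaining atoms make up a six-membered ring with N4 as its one nitrogen. The one group that differs stands on the saturated bridge, on the carbon bonded to C7: a hydrogen in the hydrogen member, a tert-butyl group in the tert-butyl member. That carbon makes or breaks no bond in the reaction; it is the neighbour of C7, and it keeps the group in the ring product.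

For either member a barrier is the height above the reactant at its lowest located minimum; two barriers that lie 1.0 kcal/mol or less apart count as too close to call; every barrier below is an electronic energy in the gas phase; each structure is the one optimised at B3LYP-D3(BJ)/def2-SVP, whatever the level of its energy.

The hydrogen member comes to a barrier of 7.7 kcal/mol at B3LYP-D3(BJ)/def2-SVP, the tert-butyl member to one of 9.3 kcal/mol, a gap of 1.6 kcal/mol with the hydrogen member as the lower.

At B3LYP-D3(BJ)/def2-TZVP the barrier is 6.6 kcal/mol for the hydrogen member and 7.9 kcal/mol for the tert-butyl member; between the two lies a gap of 1.3 kcal/mol, the hydrogen member being the lower.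

The barriers move by -1.1 kcal/mol for the hydrogen member and by -1.4 kcal/mol for the tert-butyl member between B3LYP-D3(BJ)/def2-SVP and B3LYP-D3(BJ)/def2-TZVP; taken as the tert-butyl member's barrier less the hydrogen member's, the gap is +1.6 kcal/mol at B3LYP-D3(BJ)/def2-SVP and +1.3 kcal/mol at B3LYP-D3(BJ)/def2-TZVP, a move of 0.3 kcal/mol.

Taking the counted pairs of the class together, 416 pairs of 385 reactions, a gap moves by 0.1 kcal/mol in the median where a barrier moves by 1.3 kcal/mol (sizes alone), and by 0.3 kcal/mol or less in eight pairs of ten; 71 of the pairs have a gap that is called at B3LYP-D3(BJ)/def2-SVP: at B3LYP-D3(BJ)/def2-TZVP the order is kept in 55 of these, turned round in none and too close to call in 16; the class's count takes in this pair too.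

As for a further pair of this class, the gap at B3LYP-D3(BJ)/def2-SVP carries over to B3LYP-D3(BJ)/def2-TZVP as it is, within 0.3 kcal/mol in eight cases of ten; the barriers themselves move at least twice as far: 1.3 kcal/mol in the median against 0.1 kcal/mol; these numbers leave aside how near either level comes to the truth.

For this pair the gap's move is 0.3 kcal/mol: within the 0.3 kcal/mol that covers eight cases of ten; the hydrogen member has the lower barrier at B3LYP-D3(BJ)/def2-SVP and at B3LYP-D3(BJ)/def2-TZVP alike: the order holds.

How often such an estimate holds was counted on some computed cases of the class; for further cases it may hold less often.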